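Look at which groups sit on the reacting atoms, as you can read them off the reaction as drawn: `[F:3][C:1][F:9].CC(C)(c1ccc(C#N)cc1)[C:7]#[CH:8]>>CC(C)(c1ccc(C#N)cc1)[C:7]1=[CH:8][C@@:1]1([F:3])[F:9]`. As drawn, from left to right, this step is an addition of a singlet carbene to an alkyne (a cyclopropene forms).

What do you see at the carbene? One carbon, C1, carries two fluorine atoms, F3 and F9, and nothing else: it has no hydrogen and no third substituent. Each fluorine is joined to C1 by a single bond, and C1 has no formal charge as drawn.

And the alkyne? C7 and C8 share the triple bond, and it stands at the end of the chain. C8 is the terminal carbon and bears one hydrogen. C7 is the inner alkyne carbon, and its neighbour is a carbon with no hydrogen on it, which holds two methyl groups and a benzene ring. Where is the cyano group? It sits on that ring, para to the point of attachment. The methyl groups, the ring and the cyano group have no labelled atoms, and they appear unchanged on both sides of the arrow.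

Which bonds change? Two new bonds start from C1: C1-C8 forms to the terminal carbon, and C1-C7 forms to the inner one. C8-C7 drops from a triple to a double bond.

What is new in the product? It has a three-membered ring of C1, C7 and C8, with the double bond between C7 and C8. C1 now bears F3, F9, C7 and C8.

Electronic energies in the gas phase, barriers from the separated molecules; both levels on geometries from B3LYP-D3(BJ)/def2-SVP. At B3LYP-D3(BJ)/def2-SVP this step's barrier is 3.7 kcal/mol, at ωB97M-V/def2-TZVP 11.0 kcal/mol: a move by +7.3 kcal/mol. Of its class 46 steps are computed alike: for them that move has a median of +6.7 kcal/mol, and eight of ten lie between +5.7 kcal/mol and +7.3 kcal/mol: this step lies at the upper edge of that span. The barrier at B3LYP-D3(BJ)/def2-SVP with the class's median added came within 1.0 kcal/mol of the barrier at ωB97M-V/def2-TZVP in eight of ten or more of these steps: allow for as much on a next step of the class. On this step itself 3.7 kcal/mol with the median added gives 10.4 kcal/mol, 0.6 kcal/mol from the 11.0 kcal/mol at ωB97M-V/def2-TZVP: within that allowance; with nothing added the two barriers lie 7.3 kcal/mol apart; this step is one of the 46 steps counted.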